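Which bonds change in this step, and how far does its barrier depend on the kind of calculation? In `CC(C)c1ccc(-[c:1]2[n:6][n:9][n:2](C)[n:8]2)cc1>>CC(C)c1ccc([C:1]#[N+:8][N-:2]C)cc1.[N:6]#[N:9]`, C1 bears a phenyl ring with an isopropyl group para to that link, and N2 bears a methyl group. As drawn, from left to right, this step is a loss of dinitrogen from a 2,5-disubstituted tetrazole to a nitrile imine. The reactant `CC(C)c1ccc(-[c:1]2[n:6][n:9][n:2](C)[n:8]2)cc1` holds a five-membered ring of one carbon and four nitrogens, with no formal charge drawn on any of them. Going round from C1, the ring atoms stand in the sequence N6, N9, N2, N8. N6, N9 and N8 carry no substituent. C1 thus lies between N6 and N8, and N2 lies between N9 and N8, so N8 is the one ring atom bonded to both substituted atoms. N6 and N9 form the adjacent unsubstituted pair. Two bonds break, C1-N6 and N2-N9, and these are the two bonds that tie that pair to the rest of the ring. No bond forms between atoms that were apart in the reactant. C1-N8 rises to a triple bond, and N9-N6 rises to a triple bond. Of the five ring bonds, two break, two change order and the fifth stays as it is, a link in the chain of the new product. The products are `C[N-:2][N+:8]#[C:1]c1ccc(C(C)C)cc1` and `N#N`. The five-membered ring is gone. C1 keeps its phenyl ring and now carries the triple bond to N8, which bears a formal positive charge, while N2 keeps its methyl group and bears a formal negative charge. Counted from the reactant at its lowest located minimum: electronic energies, gas phase, geometries from B3LYP-D3(BJ)/def2-SVP throughout. From B3LYP/def2-SVP to B3LYP-D3(BJ)/def2-SVP this step's barrier goes from 44.2 kcal/mol to 44.0 kcal/mol: by -0.2 kcal/mol. The 171 steps of its class computed alike show -0.1 kcal/mol in the median for that change, eight of ten between -0.6 kcal/mol and +0.2 kcal/mol: this step lies inside that span. Between B3LYP/def2-SVP and B3LYP-D3(BJ)/def2-SVP the class's median move is small, -0.1 kcal/mol: on a next step of this class computed alike it is the allowance that counts: 0.5 kcal/mol around the barrier at B3LYP/def2-SVP with the median added, as in eight of ten or more of these steps. For this step the sum is 44.1 kcal/mol and the barrier at B3LYP-D3(BJ)/def2-SVP 44.0 kcal/mol: 0.1 kcal/mol apart, within the allowance; taken as it is, the barrier at B3LYP/def2-SVP misses that at B3LYP-D3(BJ)/def2-SVP by 0.2 kcal/mol; this step is one of the 171 steps counted.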